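On the left of `CN(C)C(=O)[CH:2]=[N+:4]=[N-:1].COC[C:9]#[CH:5]>>COC[C:9]1=[CH:5][N:1]=[N:4][C@@H:2]1C(=O)N(C)C`, C2 is the diazo carbon: it carries one hydrogen and the dimethylamide group, and it is joined to N4, with N1 at the far end of the diazo unit. On the alkyne, C5 is the terminal carbon with its hydrogen, and C9 carries the methoxymethyl group.

As drawn, from left to right, this step is a 1,3-dipolar cycloaddition of a diazo compound to an alkyne.

C2-C9 and N1-C5 are the two new bonds, so a ring of five atoms closes. C2-N4 drops to a single bond, and C5-C9 goes from a triple to a double bond. A chemist looking at these two partners has the groups to go on and little else.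

The forecaster reasoned that the dimethylamide group would lower the energy of the diazo unit and make it a less reactive partner. It judged that the methoxymethyl group would neither activate the alkyne nor donate strongly. The forecaster concluded that the pairing would be electronically mismatched and that the barrier would sit on the high side. Two pi bonds should become two sigma bonds, and the forecaster expected a strongly negative reaction energy. It expected some of that energy to be lost because the ring would be the less stable tautomer.

Now for the numbers. Energies are given in electronic energy at ωB97M-V/def2-TZVP//B3LYP-D3(BJ)/def2-SVP in the gas phase and a barrier is counted from the separated molecules, unless something else is named. The saddle point here has the amide carbonyl group s-trans to the reacting C2-N4 double bond, and the calculation places this saddle at a barrier of 18.3 kcal/mol at ωB97M-V/def2-TZVP//B3LYP-D3(BJ)/def2-SVP in the gas phase, in electronic energy, above the separated molecules. The blind forecast of 21.5 kcal/mol for the barrier in electronic energy above the separated molecules at ωB97M-V/def2-TZVP//B3LYP-D3(BJ)/def2-SVP in the gas phase turned out 3.2 kcal/mol too high.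

Now hold the geometries and swap the method: the barrier in electronic energy above the separated molecules in the gas phase, always with the saddle point and the minima on both sides as optimised at B3LYP-D3(BJ)/def2-SVP, comes to 12.7 kcal/mol at B3LYP-D3(BJ)/def2-SVP, 17.8 kcal/mol at M06-2X/6-311+G(d,p), 12.6 kcal/mol at PBE0-D3(BJ)/def2-SVP, 21.1 kcal/mol at ωB97X-D/def2-TZVP and 18.3 kcal/mol at ωB97M-V/def2-TZVP. In the first comparison, set against B3LYP-D3(BJ)/def2-SVP, M06-2X/6-311+G(d,p)//B3LYP-D3(BJ)/def2-SVP raises the barrier, counted from the separated molecules, by 5.1 kcal/mol; both barriers are in electronic energy in the gas phase. Next, set against B3LYP-D3(BJ)/def2-SVP, PBE0-D3(BJ)/def2-SVP//B3LYP-D3(BJ)/def2-SVP moves the barrier, counted from the separated molecules, by 0.1 kcal/mol: the two values count as about the same; both barriers are in electronic energy in the gas phase. For the third pairing, set against B3LYP-D3(BJ)/def2-SVP, ωB97X-D/def2-TZVP//B3LYP-D3(BJ)/def2-SVP raises the barrier, counted from the separated molecules, by 8.4 kcal/mol; both barriers are in electronic energy in the gas phase.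

Solvent comes last: at B3LYP-D3(BJ)/def2-SVP, in electronic energy, a conductor-like polarizable continuum model of toluene in place of the gas phase raises the barrier, counted from the separated molecules, by 2.1 kcal/mol, and at B3LYP-D3(BJ)/def2-SVP, in electronic energy, the SMD (solvation model based on density) continuum model of toluene in place of the gas phase raises the barrier, counted from the separated molecules, by 1.7 kcal/mol. With the second solvent, at B3LYP-D3(BJ)/def2-SVP, in electronic energy, a conductor-like polarizable continuum model of acetonitrile in place of the gas phase raises the barrier, counted from the separated molecules, by 3.9 kcal/mol, and at B3LYP-D3(BJ)/def2-SVP, in electronic energy, the SMD (solvation model based on density) continuum model of acetonitrile in place of the gas phase raises the barrier, counted from the separated molecules, by 3.3 kcal/mol.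

That leaves the ring itself, where the step leads. The geometry's own method reports a -43.9 kcal/mol reaction energy at B3LYP-D3(BJ)/def2-SVP in the gas phase, in electronic energy, between the minima at the two ends of the path. The path ends with a -47.4 kcal/mol reaction energy at ωB97M-V/def2-TZVP//B3LYP-D3(BJ)/def2-SVP in the gas phase, in electronic energy, between the minima at the two ends of the path. The separate molecules show a -53.1 kcal/mol reaction energy at ωB97M-V/def2-TZVP//B3LYP-D3(BJ)/def2-SVP in the gas phase, in electronic energy, between the separate, relaxed molecules of the two sides. The blind forecast of -40.0 kcal/mol for the reaction energy in electronic energy between the separate, relaxed molecules of the two sides at ωB97M-V/def2-TZVP//B3LYP-D3(BJ)/def2-SVP in the gas phase turned out 13.1 kcal/mol too high.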